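The bonds to watch all sit around cobalt in this hydride complex: `[CoH:5]<-1(<-[C-]#[O+])(<-[C-:1]#[O+])(<-[CH:2](CO/N=C2/[C@@H]3CCN(C3)C2)=[CH2:6]1)<-[P:4](c1ccccc1)(c1ccccc1)c1ccccc1>>[Co:5]([CH2:6][CH2:2]CO/N=C1\CN2C[C@H]1CC2)(<-[P:4](c1ccccc1)(c1ccccc1)c1ccccc1)(<-[C-:1]#[O+])<-[C-]#[O+]`. C2-H5 forms while Co5-H5 and Co5-C2 turn into an agostic contact. What happens here is a hydride shift from cobalt to the inner carbon of a bound alkene. At the start Co5 holds triphenylphosphine and two carbon monoxide ligands, and C2 carries a side chain that ends in an oxime ether on a cage amine. Structures and energies were produced by the neural network potential OrbMol v2; OrbMol v2 imitates ωB97M-V/def2-TZVPD, and a small network taught at that level on similar steps corrected geometries and energies alike. The complex was taken as a singlet throughout.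

The forecaster saw the structures, the type of step, the method and a remark on the start, and no number. The forecaster reasoned that H5 must migrate to C2 while C6 stayed on cobalt and became the alkyl carbon, and that the alkene first had to turn into line with the Co5-H5 bond. It judged that this turn cost some energy, as it moved the alkene out of its best back-donation geometry and pushed the substituted carbon past the phosphine, and it counted the turn as part of one overall climb. It reasoned that hydrogen migrates easily, its spherical orbital bonding in several directions at once, and that the carbonyls kept cobalt poor enough in electrons to accept the shift. It expected a modest barrier, as the donating phosphine made the hydride more mobile while its crowding took back part of that gain. It expected little direct effect from the remote oxime ether and cage amine, beyond a weak inductive pull and some drag from the side chain. It judged the exchange of bonds about thermoneutral and leaned uphill, the start being the relaxed minimum and the open site on the product gaining only partial relief from a hydrogen on C2 folding back. It pictured a tight, hydride-bridged saddle, with Co5-H5 stretched a little and C2-H5 long but clearly bonding.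

Gas-phase electronic energy is meant, measured from the starting minimum. The calculation climbs to a saddle point 9.5 kcal/mol above the start. One starting conformer underlies the barrier. The step ends 2.4 kcal/mol above its start, leaving 7.1 kcal/mol for the reverse step. The guess for the barrier, 12.0 kcal/mol, proved 2.5 kcal/mol too high, and the guess of 2.0 kcal/mol for the end minus the start ended up 0.4 kcal/mol too low.

Now look at the moving hydrogen. C2-H5 goes from 1.61 Å in the transition structure to 1.18 Å in the second minimum, and on C2-H5 at the transition state the forecaster offered 1.68 Å, which is 0.07 Å too long. Co5-H5 goes from 1.46 Å through 1.50 Å at the saddle point to 1.72 Å, and the guess of 1.50 Å for Co5-H5 in the transition structure met the computed value. The angle Co5-H5-C2 measures 84° at the transition state. Co5-C2 is 2.06 Å in the first minimum, 2.08 Å in the transition state and 2.19 Å in the second minimum. At the end H5 and C2 are held by Co5 in an agostic contact that is not drawn.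

The alkene comes next. At the start the alkene lies across the line from Co5 to H5, and at the transition state it is still partly turned. C2-C6 passes from 1.40 Å in the first minimum to 1.42 Å in the transition state and to 1.50 Å in the second minimum, and at the transition state Co5-C6 is 2.04 Å, in the second minimum 1.97 Å.

Then come the ligands that stay on cobalt. At the start P4 stands beside H5 on Co5, and at the end it still stands beside H5. Co5-P4 goes from 2.16 Å in the first minimum to 2.22 Å at the saddle point and to 2.23 Å in the second minimum, and Co5-C1 passes from 1.81 Å through 1.78 Å at the saddle point to 1.76 Å.

Keep these points in view when you reuse this step. Forms with the ligands rearranged were not computed. No other reactive group of the molecule was examined. Electronic energies hold no zero-point energy, while a hydrogen moves in this step. The drawing fixed which carbon ends on cobalt, and the calculation did not choose it.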